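`C/[CH:7]=[C:6](\O)[N:9]=[CH2:2]`

A: Start with the bonds. C7-C2 forms, and that is the one new bond. C6-C7 drops to a single bond, C6-N9 rises to a double bond, and C2-N9 drops to a single bond.

B: Show me the structures.

A: The reactant is `C/[CH:7]=[C:6](\O)[N:9]=[CH2:2]`. C7 carries a methyl group, C6 carries the hydroxyl group, N9 links C6 to the methylene end C2. The product is `C[CH:7]1[CH2:2][N:9]=[C:6]1O`.

B: C7 and C2 are the two ends of the chain through C6 and N9, so joining them closes a ring. And at the saddle point?

A: There the reacting atoms form a ring of four atoms: C7, C6, N9 and C2.

B: Nothing leaves and nothing is added. What I want to know is how high the climb is, and how much the number moves when the level changes. What are the conventions?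

A: For everything we quote, the level is B3LYP-D3(BJ)/def2-SVP in the gas phase and the energies are given in electronic energy, unless something else is named; a barrier is counted from the minimum at the reactant end of the path. The other levels are single points on the structures found there.

B: Then the barriers, level by level.

A: For this ring closure, keeping the structures of the saddle point and of the minima on both sides as B3LYP-D3(BJ)/def2-SVP gave them, the barrier in electronic energy above the minimum at the reactant end of the path in the gas phase is 33.3 kcal/mol at B3LYP-D3(BJ)/def2-SVP, 33.9 kcal/mol at M06-2X/def2-TZVP and 32.4 kcal/mol at ωB97M-V/def2-TZVP.

B: And what lies at the other end of the path? Begin with the geometry's own level.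

A: The closure comes with a reaction energy in electronic energy between the minima at the two ends of the path at B3LYP-D3(BJ)/def2-SVP in the gas phase that comes to -2.1 kcal/mol.

B: The next level?

A: That single point yields a reaction energy in electronic energy between the minima at the two ends of the path at M06-2X/def2-TZVP//B3LYP-D3(BJ)/def2-SVP in the gas phase that comes to -4.8 kcal/mol.

B: And the remaining one?

A: For it the calculation finds a reaction energy in electronic energy between the minima at the two ends of the path at ωB97M-V/def2-TZVP//B3LYP-D3(BJ)/def2-SVP in the gas phase that comes to -6.7 kcal/mol.

B: Back to the barrier. How does each single-point level shift it against the geometry's own level? Same order, please.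

A: As for the first of them, set against B3LYP-D3(BJ)/def2-SVP, M06-2X/def2-TZVP//B3LYP-D3(BJ)/def2-SVP moves the barrier, counted from the minimum at the reactant end of the path, by 0.7 kcal/mol, which counts as about the same, both in electronic energy in the gas phase.

B: And the second?

A: There, set against B3LYP-D3(BJ)/def2-SVP, ωB97M-V/def2-TZVP//B3LYP-D3(BJ)/def2-SVP moves the barrier, counted from the minimum at the reactant end of the path, by 0.9 kcal/mol, which counts as about the same, both in electronic energy in the gas phase.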